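`CC(C)C[N+:9](=[CH2:6])[CH-:5][CH:1]=[C:7](C)[CH3:4]>>CC(C)C[N:9]([CH3:6])/[CH:5]=[CH:1]\[C:7](C)=[CH2:4]`

`C[C:7](=[CH:1][CH-:5][N+:9](c1ccc([N+](=O)[O-])cc1)=[CH2:6])[CH3:4]>>C[C:7](/[CH:1]=[CH:5]\[N:9](c1ccc([N+](=O)[O-])cc1)[CH3:6])=[CH2:4]`

The two reactions shown share their class: either one, taken from left to right as drawn, is a [1,6] shift of hydrogen from a methyl group, cis to the dipole on the far carbon of the vinyl group, to the methylene end of a vinyl azomethine ylide, giving an N-methyl-1-aminodiene.

The single change between the two structures stands on N9: the isobutyl member carries an isobutyl group there, and the 4-nitrophenyl member a 4-nitrophenyl group. On the left-hand side of each reaction, N9 bears a formal positive charge, a double bond to the methylene carbon C6, and a single bond to C5, which bears a formal negative charge. C5 is bonded to C1, and C1 is doubly bonded to C7. C7 carries two methyl groups, one of which has C4 as its carbon and H4 among its hydrogens. The right-hand side of each reaction is the aminodiene, with N9 bonded to C5 and to the methyl carbon C6, and with no formal charge on N9 or C5. In both members the right-hand side has H4-C6, which the left-hand side lacks, and H4-C4 is gone. C4-C7 rises to a double bond and C1-C5 rises to a double bond, while C7-C1 drops to a single bond and N9-C6 drops to a single bond. The changed group is bonded to N9 on both sides, in both members. N9 is an atom whose bonds change, through N9-C6, and it stands next to C5 and C6. H4, C4, C7 and C1 lie further off from the group.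

The level B3LYP-D3(BJ)/def2-SVP and electronic energy are common to the four reaction energies; two reaction energies within 1.0 kcal/mol of each other are too close to call; otherwise the more negative one is named as the lower; the four numbers rest on the structures optimised in the gas phase; one definition serves both members: right-hand side less left-hand side, taken between the reactant and the product, each at its lowest located minimum. Taken in the gas phase, the reaction energy is -18.9 kcal/mol in the isobutyl member's case and -28.4 kcal/mol in the 4-nitrophenyl member's; the 4-nitrophenyl member's reaction energy is the lower of the two, by 9.5 kcal/mol. For the reaction energy in a conductor-like polarizable continuum model of toluene the calculation returns -18.5 kcal/mol for the isobutyl member and -29.0 kcal/mol for the 4-nitrophenyl member: a difference of 10.5 kcal/mol, and the 4-nitrophenyl member lies lower. Run the 4-nitrophenyl member's reaction forwards and the isobutyl member's backwards, on paper: the energy of that exchange is the 4-nitrophenyl member's reaction energy less the isobutyl member's. Putting the conductor-like model of toluene in place of the gas phase shifts the isobutyl member's reaction energy by +0.4 kcal/mol and the 4-nitrophenyl member's by -0.6 kcal/mol; that takes the difference from -9.5 kcal/mol to -10.5 kcal/mol: a change of 1.0 kcal/mol. Within the class (58 counted pairs from 63 reactions), signs aside, the median is 0.4 kcal/mol for a reaction energy's shift and 0.7 kcal/mol for a difference's change, and 1.0 kcal/mol bounds the change in eight pairs out of ten; a lower member can be named in the gas phase in 51 pairs: in the conductor-like model of toluene the same member is lower in 51, the other in none, and the call is too close in none; this pair was itself counted for the class. For one more pair from the class, the difference in the gas phase serves as the estimate in the conductor-like model of toluene, to within 1.0 kcal/mol eight times out of ten; the ranking is kept in 51 of 51 ranked pairs; here the difference is no steadier than a single reaction energy, whose median shift is 0.4 kcal/mol against 0.7 kcal/mol; what is measured is the change of medium, not the error of the continuum model. In this pair the difference changes by 1.0 kcal/mol, within the rule's 1.0 kcal/mol; in the gas phase as in the conductor-like model of toluene, the lower reaction energy belongs to the 4-nitrophenyl member.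

How often such an estimate holds was counted on some computed cases of the class; for further cases it may hold less often.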